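On seeing the two drawn sides, `[H]/[N:8]=[C:3](\C)[CH:2](C)/[C:5](C)=[N:1]\[H]>>C[C:5]#[N:1].C/[C:3]([NH2:8])=[CH:2]/C`, the forecaster thought of a fragmentation in which the reacting atoms close up into a ring. Let us put on the board what we can read ourselves. The reactant `[H]/[N:8]=[C:3](\C)[CH:2](C)/[C:5](C)=[N:1]\[H]` carries two imine groups on one carbon, C2. H1 sits on N1 in the reactant and on N8 in the product, so N8-H1 forms and H1-N1 breaks. C2-C5 breaks as well, and we get two molecules: `C[C:5]#[N:1]` and `C/[C:3]([NH2:8])=[CH:2]/C`. In the drawings C5-N1 rises to a triple bond, C3-C2 rises to a double bond, and C3-N8 drops to a single bond. The reacting atoms N8, C3, C2, C5, N1 and H1 form a ring of six atoms.

Now the reasoning from the structures alone. The forecaster reasoned that N8 would accept the hydrogen readily through its lone pair. It reasoned that making C5 linear should be costly. The forecaster thought that related fragmentations should set the scale for the barrier, and that the basic acceptor and the methyl groups should bring it down somewhat. For the carbon-carbon bond, the forecaster argued that a fragmentation costing energy should show a strongly stretched C2-C5 at the transition state. For the hydrogen, the forecaster judged that a transfer between two nitrogens would be roughly in the middle or a little beyond, so that N8-H1 should remain clearly longer than a finished bond. From the energy cost and the stretched carbon-carbon bond the forecaster concluded that the transition state should be late.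

The RGD1 data set reports no path followed from this saddle point at a DFT level; it assigned the saddle point to this reaction with a trained classifier. The saddle point and the energies are the set's: electronic energies at B3LYP-D3/TZVP in the gas phase, each side as the set optimised it, each molecule on its own. Ours, at B3LYP-D3(BJ)/def2-SVP on the set's geometries, are the bond orders (Wiberg, IAO basis) and the IAO charges.

We begin with the hydrogen in the ring. The optimised saddle point has an N8-H1 distance of 1.17 Å at the transition state, and the forecast of 1.30 Å for N8-H1 came out 0.13 Å too long, which counts as a hit. On the other side of that hydrogen we find an H1-N1 distance of 1.46 Å. Next we look at the bond that holds the two fragments. The calculation finds a C2-C5 distance of 1.88 Å. The forecast of 2.10 Å for C2-C5 came out 0.22 Å too long.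

How far has each bond come in terms of bond order? For the two bonds to hydrogen: N8-H1 stands at 62% of its change in bond order, and H1-N1 stands at 63% of its change in bond order. For the carbon-carbon bond, C2-C5 stands at 41% of its change in bond order. N8-H1 is further along than C2-C5 at the transition state. The bonds that only change their order show a bond order of 2.32 for C5-N1 at the transition state, a bond order of 1.27 for C3-C2 and a bond order of 1.46 for C3-N8. Over the whole set, the three forming and breaking bonds have made 56% of their change in bond order on average, and we also have a synchronicity of 0.87 at the transition state. As to where the saddle point stands between the two sides, the blind forecast that the transition state would be late does not hold: the saddle point is central.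

That leaves the energies. For the two sides set against each other, the data set has a reaction energy that comes to 4.8 kcal/mol. For the way back we write down a reverse barrier of 25.7 kcal/mol above the separate products. In the forward direction the saddle point gives a barrier of 30.5 kcal/mol above the reactant, and the blind forecast of 43.0 kcal/mol for the barrier came out 12.5 kcal/mol too high.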